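Student: How high is the barrier of this step, and how far does the number differ from one level of theory to another?

Tutor: Begin with the ring of atoms in which the bonds change, and the reaction as drawn lets you find it: `C[N-:6][N+:7]#[C:4]C(F)(F)F.COC(=O)C[C:9]#[CH:2]>>COC(=O)C[c:9]1[c:4](C(F)(F)F)[n:7][n:6](C)[cH:2]1`. As drawn, from left to right, this step is a 1,3-dipolar cycloaddition of a nitrile imine to an alkyne.

Read the left side atom by atom. N6 carries a methyl group and a formal negative charge. N7 carries a formal positive charge and is joined to C4 by a triple bond. C4 bears the trifluoromethyl group. In the other molecule C9 and C2 are joined by a triple bond; C9 bears the methylene group that leads to the ester group, and C2 bears a hydrogen. Two bonds form, C4-C9 and N6-C2. At the saddle point the reacting atoms form a ring of five: C4, N7, N6, C2 and C9.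

The saddle point and the minima on both sides were optimised at B3LYP-D3(BJ)/def2-SVP, and every other level here is a single point on those geometries. So there are several questions to ask. How high is the barrier at the geometry's own level? What happens to that number when the count starts from the complex of the two partners? What do the other levels give?

Here the level is B3LYP-D3(BJ)/def2-SVP in the gas phase, energies are told in electronic energy and a barrier is measured from the separated molecules, save where something else is named. For the first question, the calculation gives a barrier of 1.0 kcal/mol in electronic energy above the separated molecules at B3LYP-D3(BJ)/def2-SVP in the gas phase. Counting from the complex instead, the step has a barrier of 9.3 kcal/mol in electronic energy above the complex of the two partners at B3LYP-D3(BJ)/def2-SVP in the gas phase. Counted from the complex of the two partners the barrier in electronic energy at B3LYP-D3(BJ)/def2-SVP in the gas phase is 8.3 kcal/mol higher than counted from the separated molecules. One caution: in a basis of this size each partner borrows the other's basis functions once the two are close, which lowers the complex and the transition state by a few kcal/mol against the separated molecules (basis-set superposition).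

Now turn to the single points, starting from the separated molecules again. The first of them yields a barrier of 5.6 kcal/mol in electronic energy above the separated molecules at M06-2X/6-311+G(d,p)//B3LYP-D3(BJ)/def2-SVP in the gas phase. The second comes out at a barrier of 8.3 kcal/mol in electronic energy above the separated molecules at M06-2X/def2-TZVP//B3LYP-D3(BJ)/def2-SVP in the gas phase.

What about the two sides of the reaction, the open molecules on the left and the closed ring on the right? The geometry's own level has a reaction energy that comes to -118.7 kcal/mol in electronic energy between the separate, relaxed molecules of the two sides at B3LYP-D3(BJ)/def2-SVP in the gas phase. Next in the same order comes a reaction energy that comes to -118.4 kcal/mol in electronic energy between the separate, relaxed molecules of the two sides at M06-2X/6-311+G(d,p)//B3LYP-D3(BJ)/def2-SVP in the gas phase. The last entry is a reaction energy that comes to -115.3 kcal/mol in electronic energy between the separate, relaxed molecules of the two sides at M06-2X/def2-TZVP//B3LYP-D3(BJ)/def2-SVP in the gas phase.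

That leaves your question of how far the barrier differs, taken against the geometry's own level and in the same order. In electronic energy in the gas phase, the change from B3LYP-D3(BJ)/def2-SVP to M06-2X/6-311+G(d,p)//B3LYP-D3(BJ)/def2-SVP raises the barrier, counted from the separated molecules, by 4.6 kcal/mol. For the other single point, in electronic energy in the gas phase, the change from B3LYP-D3(BJ)/def2-SVP to M06-2X/def2-TZVP//B3LYP-D3(BJ)/def2-SVP raises the barrier, counted from the separated molecules, by 7.3 kcal/mol.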